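The drawing:

`C1(n2c3c(c(c(C(O)=O)c2)=O)c[c:4](F)[c:8]([N:5]2[CH2:6][CH2:1][C@H:2]([NH:10]OC)[C:11]([CH3:3])([CH2:7]2)[CH3:9])c3OC)CC1`

Start at the cyclopropyl group on the ring nitrogen of the quinolone, pass the carboxylic acid and the ketone, and cross the benzene ring, where a fluorine on C4 and a methoxy group flank C8. From C8, the bond to N5 leads into the piperidine, whose ring atoms N5, C6, C1, C2, C11 and C7 are the moving part. C11 carries the methyl groups C3 and C9, and C2 carries N10 of the methoxyamine group. What happens here is a piperidine ring passing out of its chair. The chair is the one in which C3 on C11 is axial, C9 on C11 is equatorial and N10 on C2 is axial. Structures and energies stem from a neural network potential named OrbMol v2.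

The forecaster read the chair as already somewhat strained: the axial methyl C3 sat across the ring from the axial hydrogen on C1 and near the aryl-bearing N5, while axial N10 faced the axial hydrogens on C6 and C7. Leaving the chair ought to relieve some of those contacts, so the forecaster placed the twist-boat below the usual gap for a simple ring of this size. The aryl group, flanked by fluorine and methoxy, was judged to sit twisted and mostly go along for the ride, adding only a modest penalty as N5 changed its local geometry. The route was pictured through a half-chair-like region, where C11 resisted because flattening around C11-C2 eclipsed the methyls against N10 and the hydrogen on C2. That cost was taken to offset the strain of the start, leaving the barrier near the ordinary value, perhaps a touch lower. In the twist-boat, the forecaster thought the hydrogen on N10 could lean toward the N5 lone pair and the methoxyamine group could rotate away from the methyls, trimming the end energy a little further.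

Now for the calculation. The two minima are a chair and a twist-boat. The measure is gas-phase electronic energy, from the starting form. The path crosses a saddle point 8.4 kcal/mol above the start. One initial conformer lies behind the barrier. The forecast of 9.8 kcal/mol for the barrier was 1.4 kcal/mol too high. Counted from the start, the final form is 3.2 kcal/mol higher. The twist-boat faces a barrier of 5.2 kcal/mol for the way back. For the end minus the start the guess was 3.5 kcal/mol, 0.3 kcal/mol too high. Watch N5 next, the atom tying the piperidine to the benzene ring. The angle sum at N5 is about 355° in the chair, 360° at the top of the barrier and about 345° in the twist-boat. The departure from flat about N5-C8 measures about 65° at the top of the barrier. The potential was fitted to ωB97M-V with def2-TZVPD. A chair with an axial group need not be the lower of the ring's two chairs. This is the first leg of a ring inversion; the way on to the other chair was not computed.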